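In `C/[N:7]=[C:5](\C1CC1)[N-:3][N+:1]#[C:2]c1cc(F)cc(F)c1>>C[n:7]1[c:5](C2CC2)[n:3][n:1][c:2]1-c1cc(F)cc(F)c1` one bond has to be made, C2-N7, and none has to be broken. C2 carries the difluorophenyl ring and is drawn with a triple bond to N1, which bears the positive charge. N3 bears the negative charge and stands between N1 and C5. C5 carries the cyclopropyl group and a double bond to N7, and N7 carries the methyl group.

What does the new bond make of this open chain? It joins the two ends of the chain. The product `Cn1c(-c2cc(F)cc(F)c2)nnc1C1CC1` holds a five-membered ring, and its drawing has no formal charge. The step drawn here, read from left to right, is a ring closure of an N-imidoyl nitrile imine to a 4H-1,2,4-triazole.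

Where do the energies of this step come from? The saddle point and the minima on both sides were optimised at B3LYP-D3(BJ)/def2-SVP in the gas phase. Every other level named here is a single point on those geometries.

How high is the barrier on the way to C2-N7, and what does each single point give for it? The level is B3LYP-D3(BJ)/def2-SVP in the gas phase, the energies are given in electronic energy and a barrier is counted from the reactant at its lowest located minimum, unless something else is named. The calculation gives this step a barrier that comes to 4.1 kcal/mol in electronic energy above the reactant at its lowest located minimum at B3LYP-D3(BJ)/def2-SVP in the gas phase.

On those geometries, a change of the basis set alone yields a barrier that comes to 3.2 kcal/mol in electronic energy above the reactant at its lowest located minimum at B3LYP-D3(BJ)/6-31G(d)//B3LYP-D3(BJ)/def2-SVP in the gas phase. Another functional with another basis set brings a barrier that comes to 5.1 kcal/mol in electronic energy above the reactant at its lowest located minimum at M06-2X/6-311+G(d,p)//B3LYP-D3(BJ)/def2-SVP in the gas phase. A third functional, with that same basis set, brings a barrier that comes to 4.0 kcal/mol in electronic energy above the reactant at its lowest located minimum at ωB97X-D/6-311+G(d,p)//B3LYP-D3(BJ)/def2-SVP in the gas phase.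

What separates the two minima, from the open chain to the closed ring? For this pair the calculation finds a -55.7 kcal/mol reaction energy in electronic energy between the reactant and the product, each at its lowest located minimum at B3LYP-D3(BJ)/def2-SVP in the gas phase. The change of basis set alone brings a -57.7 kcal/mol reaction energy in electronic energy between the reactant and the product, each at its lowest located minimum at B3LYP-D3(BJ)/6-31G(d)//B3LYP-D3(BJ)/def2-SVP in the gas phase. The single points with the other two functionals come out as a -61.5 kcal/mol reaction energy in electronic energy between the reactant and the product, each at its lowest located minimum at M06-2X/6-311+G(d,p)//B3LYP-D3(BJ)/def2-SVP in the gas phase and a -63.2 kcal/mol reaction energy in electronic energy between the reactant and the product, each at its lowest located minimum at ωB97X-D/6-311+G(d,p)//B3LYP-D3(BJ)/def2-SVP in the gas phase.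

How far does each single point stand from the barrier of the level that supplied the geometries? Take the change of basis set to begin with. Set against B3LYP-D3(BJ)/def2-SVP, B3LYP-D3(BJ)/6-31G(d)//B3LYP-D3(BJ)/def2-SVP moves the barrier, counted from the reactant at its lowest located minimum, by 0.9 kcal/mol: the two values count as about the same; both barriers are in electronic energy in the gas phase. Then comes the second functional. Set against B3LYP-D3(BJ)/def2-SVP, M06-2X/6-311+G(d,p)//B3LYP-D3(BJ)/def2-SVP moves the barrier, counted from the reactant at its lowest located minimum, by 1.0 kcal/mol: the two values count as about the same; both barriers are in electronic energy in the gas phase. The third functional closes the row. Set against B3LYP-D3(BJ)/def2-SVP, ωB97X-D/6-311+G(d,p)//B3LYP-D3(BJ)/def2-SVP moves the barrier, counted from the reactant at its lowest located minimum, by 0.1 kcal/mol: the two values count as about the same; both barriers are in electronic energy in the gas phase.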